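What sits on the reacting atoms? In `CC(C)/[CH:6]=[S+:4]/[O-:1]`, C6 carries an isopropyl group and one hydrogen and is double-bonded to S4, and S4 bears O1, with a formal positive charge on sulfur and a formal negative charge on oxygen. In the partner `C[C:9](C(F)(F)F)=[CH2:8]`, C8 is a bare methylene end, while C9 carries a methyl group and a trifluoromethyl group.

Which atoms can join? Two bonds must form to close a ring of five atoms through C6, S4, O1, C8 and C9, and the alkene can lie in two ways. Either C6-C9 forms and O1-C8 forms, as in `CC(C)/[CH:6]=[S+:4]/[O-:1].C[C:9](C(F)(F)F)=[CH2:8]>>CC(C)[C@H:6]1[S:4][O:1][CH2:8][C@@:9]1(C)C(F)(F)F`, with the substituted carbon C9 at carbon. Or C6-C8 forms and O1-C9 forms, as in `CC(C)/[CH:6]=[S+:4]/[O-:1].C[C:9](C(F)(F)F)=[CH2:8]>>CC(C)[C@@H:6]1[S:4][O:1][C@:9](C)(C(F)(F)F)[CH2:8]1`, with C9 at oxygen. In both, C6-S4 drops to a single bond and C8-C9 drops to a single bond. Each way goes by two names, exo and endo, with the same bonds. The exo substituted carbon at carbon path ends in `CC(C)[C@H]1SOC[C@@]1(C)C(F)(F)F` and its endo counterpart in `CC(C)[C@@H]1SOC[C@@]1(C)C(F)(F)F`. The exo substituted carbon at oxygen path ends in `CC(C)[C@H]1C[C@@](C)(C(F)(F)F)OS1` and its endo counterpart in `CC(C)[C@H]1C[C@](C)(C(F)(F)F)OS1`.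

What would one guess from the drawings alone? The forecaster reasoned that a bond from C6 to C9 would set a carbon with an isopropyl group against a quaternary carbon with a trifluoromethyl group. It reasoned that O1 would be the small neighbour for C9, and that C6 would bond to the bare methylene C8. The forecaster argued that C6 would be the electron-rich end of the dipole, and that C8 would be the more electrophilic alkene carbon. The forecaster expected that both paths with C9 at oxygen would lie below both paths with C9 at carbon. The forecaster judged the trifluoromethyl group more repulsive than the methyl group, and it expected exo below endo in each pair.

Energies are given in electronic energy at ωB97M-V/def2-TZVP//B3LYP-D3(BJ)/def2-SVP in the gas phase, unless something else is named, and a barrier is counted from the separated molecules. On the four barriers, the blind forecast that the barriers would rise in the order the exo substituted carbon at oxygen path, the endo substituted carbon at oxygen path, the exo substituted carbon at carbon path and the endo substituted carbon at carbon path holds as far as the calculation tells them apart: in rising order of the barrier in electronic energy above the separated molecules at ωB97M-V/def2-TZVP//B3LYP-D3(BJ)/def2-SVP in the gas phase: the endo substituted carbon at oxygen path, 18.1 kcal/mol, and the exo substituted carbon at oxygen path, 18.2 kcal/mol, about the same; the endo substituted carbon at carbon path, 20.8 kcal/mol, and the exo substituted carbon at carbon path, 21.0 kcal/mol, about the same.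

Can the two oxygen paths be told apart? The barrier in electronic energy above the separated molecules at ωB97M-V/def2-TZVP//B3LYP-D3(BJ)/def2-SVP in the gas phase of the endo substituted carbon at oxygen path and that of the exo substituted carbon at oxygen path lie 0.1 kcal/mol apart, which counts as about the same. The endo substituted carbon at oxygen path and the exo substituted carbon at oxygen path lie too close to name a winner. And across the two ways of joining the atoms? The barrier in electronic energy above the separated molecules at ωB97M-V/def2-TZVP//B3LYP-D3(BJ)/def2-SVP in the gas phase of the endo substituted carbon at oxygen path lies 2.9 kcal/mol below that of the exo substituted carbon at carbon path. On the endo side, the barrier in electronic energy above the separated molecules at ωB97M-V/def2-TZVP//B3LYP-D3(BJ)/def2-SVP in the gas phase of the endo substituted carbon at carbon path lies 2.7 kcal/mol above that of the endo substituted carbon at oxygen path. Over all four paths there is a range of 2.9 kcal/mol between the lowest and the highest value of the barrier in electronic energy above the separated molecules at ωB97M-V/def2-TZVP//B3LYP-D3(BJ)/def2-SVP in the gas phase in the series.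

What do the saddle points look like? The bond orders are of Wiberg's kind, in the IAO basis, at B3LYP-D3(BJ)/def2-SVP. The optimised structure of one carbon path has 2.33 Å for C6-C9 and 1.99 Å for O1-C8 at the transition state of the exo substituted carbon at carbon path. How far have these bonds come? C6-C9 has covered 35% of the way to its product bond order, and O1-C8 has covered 42% of the way to its product bond order. An oxygen path comes next, with 2.18 Å for C6-C8 and 2.26 Å for O1-C9 at the transition state of the endo substituted carbon at oxygen path. Here C6-C8 has covered 39% of the way to its product bond order, and O1-C9 has covered 27% of the way to its product bond order. Its exo counterpart shows 2.18 Å for C6-C8 and 2.23 Å for O1-C9 at the transition state of the exo substituted carbon at oxygen path. On that path, C6-C8 has covered 40% of the way to its product bond order, and O1-C9 has covered 28% of the way to its product bond order. The remaining carbon path has 2.34 Å for C6-C9 and 2.00 Å for O1-C8 at the transition state of the endo substituted carbon at carbon path. There C6-C9 has covered 35% of the way to its product bond order, and O1-C8 has covered 41% of the way to its product bond order. Where do these structures stand between reactants and products? The transition state is early in all four paths.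

One quantity remains, the energy of each ring against its starting molecules: in rising order of the reaction energy in electronic energy between the separate, relaxed molecules of the two sides at ωB97M-V/def2-TZVP//B3LYP-D3(BJ)/def2-SVP in the gas phase: the endo substituted carbon at oxygen path, -37.8 kcal/mol, and the exo substituted carbon at oxygen path, -37.4 kcal/mol, about the same; the endo substituted carbon at carbon path, -32.3 kcal/mol; the exo substituted carbon at carbon path, -30.8 kcal/mol. Does the reaction energy go along with the barrier here? Among the four paths, in every pair that differs in both, the lower barrier in electronic energy above the separated molecules at ωB97M-V/def2-TZVP//B3LYP-D3(BJ)/def2-SVP in the gas phase goes with the lower reaction energy between the separate, relaxed molecules of the two sides. The calculated paths are named endo and exo by the alkene's methyl group. The more usual naming goes by its trifluoromethyl group, and swaps the two words. So wherever the forecast reasons from that group, its exo is the path called endo in the results, and its endo the path called exo, and the verdicts on it should be read with that swap.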